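Looking at `C[CH:5]=[N+:2]=[N-:3].C[C:9]#[C:8]C(F)F>>C[C@H:5]1[N:2]=[N:3][C:8](C(F)F)=[C:9]1C`, the bonds to make are C5-C9 and N3-C8. Nothing is drawn as breaking outright. C5-N2 drops to a single bond, and C9-C8 drops to a double bond. I start by checking what sits where. C5 is the diazo carbon and carries a methyl group and a hydrogen. N3 is the end nitrogen of the diazo unit. On the alkyne, C9 carries a methyl group and C8 carries the difluoromethyl group. So C5 joins the methyl end of the alkyne, N3 joins the other end, and the product has a ring of five atoms: C5, N2, N3, C8 and C9.

The step drawn here, read from left to right, is a 1,3-dipolar cycloaddition of a diazo compound to an alkyne.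

At the saddle point the reacting atoms form a ring of five atoms. That saddle point and the minima on both sides were optimised at B3LYP-D3(BJ)/def2-SVP, and every other level here is a single point on those geometries. As someone who wants a barrier to plan around, I have three questions. How high is the barrier at the geometry's own level? What does each other level give for it? How far apart are those values, and in which direction?

For the energies, the setting, unless another is named: electronic energy, B3LYP-D3(BJ)/def2-SVP, the gas phase, with a barrier measured from the complex of the two partners. The calculation places this step at a barrier of 15.5 kcal/mol in electronic energy above the complex of the two partners at B3LYP-D3(BJ)/def2-SVP in the gas phase. Leaving the dispersion term off gives a barrier of 18.0 kcal/mol in electronic energy above the complex of the two partners at B3LYP/def2-SVP//B3LYP-D3(BJ)/def2-SVP in the gas phase. Putting that term back and changing the basis set brings a barrier of 14.0 kcal/mol in electronic energy above the complex of the two partners at B3LYP-D3(BJ)/6-31G(d)//B3LYP-D3(BJ)/def2-SVP in the gas phase. Two further levels differ from the geometry's own in both functional and basis set. One of them has a barrier of 14.9 kcal/mol in electronic energy above the complex of the two partners at PBE0-D3(BJ)/def2-TZVP//B3LYP-D3(BJ)/def2-SVP in the gas phase. The other has a barrier of 17.0 kcal/mol in electronic energy above the complex of the two partners at ωB97M-V/def2-TZVP//B3LYP-D3(BJ)/def2-SVP in the gas phase.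

Now the far end of the path, where the ring is closed. The starting figure is a reaction energy that comes to -52.9 kcal/mol in electronic energy between the minima at the two ends of the path at B3LYP-D3(BJ)/def2-SVP in the gas phase. With the dispersion term left off, the step shows a reaction energy that comes to -50.1 kcal/mol in electronic energy between the minima at the two ends of the path at B3LYP/def2-SVP//B3LYP-D3(BJ)/def2-SVP in the gas phase. The change of basis set brings a reaction energy that comes to -56.2 kcal/mol in electronic energy between the minima at the two ends of the path at B3LYP-D3(BJ)/6-31G(d)//B3LYP-D3(BJ)/def2-SVP in the gas phase. The next level has a reaction energy that comes to -58.9 kcal/mol in electronic energy between the minima at the two ends of the path at PBE0-D3(BJ)/def2-TZVP//B3LYP-D3(BJ)/def2-SVP in the gas phase. The last one has a reaction energy that comes to -56.8 kcal/mol in electronic energy between the minima at the two ends of the path at ωB97M-V/def2-TZVP//B3LYP-D3(BJ)/def2-SVP in the gas phase.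

Back to the barrier, and to the size and direction of each shift, in the same order of levels. At B3LYP-D3(BJ)/def2-SVP, in electronic energy, the D3(BJ) dispersion term lowers the barrier, counted from the complex of the two partners, by 2.5 kcal/mol. Taking the basis set next, going from B3LYP-D3(BJ)/def2-SVP to B3LYP-D3(BJ)/6-31G(d)//B3LYP-D3(BJ)/def2-SVP, in electronic energy in the gas phase, lowers the barrier, counted from the complex of the two partners, by 1.5 kcal/mol. For the next level, going from B3LYP-D3(BJ)/def2-SVP to PBE0-D3(BJ)/def2-TZVP//B3LYP-D3(BJ)/def2-SVP, in electronic energy in the gas phase, moves the barrier, counted from the complex of the two partners, by 0.6 kcal/mol: the two values count as about the same. Finally, going from B3LYP-D3(BJ)/def2-SVP to ωB97M-V/def2-TZVP//B3LYP-D3(BJ)/def2-SVP, in electronic energy in the gas phase, raises the barrier, counted from the complex of the two partners, by 1.5 kcal/mol.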